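Which bonds are new, which change, and between which atoms, when this molecule closes its ring? The reactant `c1ccc([C:9]#[N+:2][N-:4][CH:5]=[O:7])cc1` carries a phenyl ring on C9 and a formyl group on N4, whose carbon C5 bears one hydrogen and a double bond to O7; the product is `c1ccc(-[c:9]2[o:7][cH:5][n:4][n:2]2)cc1`. As drawn, from left to right, this step is a ring closure of an N-acyl nitrile imine to a 1,3,4-oxadiazole. In the reactant the atoms C9, N2, N4, C5 and O7 form an open chain with C9 and O7 at its two ends. C9 has a triple bond to N2, N2 bears a formal positive charge and N4 a formal negative charge, and N4 is joined to C5 by a single bond. In the product these five atoms make up a five-membered ring of one oxygen, two nitrogens and two carbons, and neither nitrogen bears a formal charge. The new bond is C9-O7, between the carbon that carries the phenyl ring and the oxygen of the formyl group. No bond is gone. In a drawing of the ring with localised bonds, C5-O7 drops to a single bond and N4-C5 rises to a double bond, while C9-N2 goes from a triple bond to a double bond.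

A reaction energy is the difference between the reactant and the product, each at its lowest located minimum; electronic energies in the gas phase are used throughout; both levels are run on one set of geometries, from B3LYP-D3(BJ)/def2-SVP. At B3LYP/def2-SVP this step's reaction energy is -30.6 kcal/mol; at B3LYP-D3(BJ)/def2-SVP it is -31.6 kcal/mol: the reaction energy shifts by -1.0 kcal/mol. For this class (134 counted steps), shifts run from -1.0 kcal/mol to -0.5 kcal/mol in eight cases of ten, with a median of -0.9 kcal/mol; this step is among those counted and lies at the lower end of that span. For a further step of this class, its reaction energy at B3LYP/def2-SVP less 0.9 kcal/mol stands for the one at B3LYP-D3(BJ)/def2-SVP; the margin is 0.4 kcal/mol, that span's farthest reach from its median; such a margin covers the move from one level to the other and says nothing of the error left at the second. Applied to this step, the rule turns -30.6 kcal/mol into -31.5 kcal/mol (less 0.9 kcal/mol), where B3LYP-D3(BJ)/def2-SVP gives -31.6 kcal/mol, a gap of 0.1 kcal/mol, inside the margin. B3LYP-D3(BJ)/def2-SVP puts this step's reaction energy too high: on the same geometries ωB97M-V/def2-TZVP gives -40.7 kcal/mol.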